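`C[B:2](CC#N)[CH2:6][C:8]#[N:9]`

A: Boron B2 carries a methyl group and two cyanomethyl arms. In one arm the methylene carbon C6 sits directly on boron, and next to it stands the cyano group, C8 and N9. The step as drawn is `C[B:2](CC#N)[CH2:6][C:8]#[N:9]>>C[B:2](CC#N)[N:9]=[C:8]=[CH2:6]`.

B: Which bonds must change?

A: B2-N9 forms and B2-C6 breaks. The methyl group and the second cyanomethyl arm stand on boron on both sides. In the drawn product, C6-C8 and C8-N9 are both double bonds, and N9 carries the boron.

B: How do you name the step?

A: As drawn, from left to right, this step is a 1,3 shift of boron from carbon to nitrogen in alpha-boryl nitriles.

B: And what would one expect from the structures alone?

A: The forecaster reasoned that the nitrile would have to bend strongly before N9 could reach boron. It expected the bend and the loss of the carbon-boron bond to make the shift costly. The forecaster thought the product would lie above the reactant. From that the forecaster inferred that the transition state would be late.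

B: And the two bonds on boron?

A: The forecaster expected B2-C6 to change before B2-N9. It pictured both changes in a single passage with no intermediate. The forecaster judged the height of the barrier from the bend and the position of the product.

B: Then let us turn to the calculation.

A: For all that comes, here the level is B3LYP-D3(BJ)/def2-SVP in the gas phase, energies are told in electronic energy and a barrier is measured from the minimum at the reactant end of the path, save where something else is named. Bond orders are Wiberg bond orders in the IAO basis.

B: Take B2-N9 and B2-C6 on the way up. Where do they stand?

A: 24% into the stretch of the path in which the bonds change, the electronic energy at B3LYP-D3(BJ)/def2-SVP in the gas phase stands at 15.1 kcal/mol above the minimum at the reactant end of the path; B2-N9 is 2.13 Å long (bond order 0.25), B2-C6 is 1.65 Å long (0.82).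

B: Where does the transition state lie?

A: The transition state lies at 50% of the stretch of the path in which the bonds change.

B: Do B2-C6 and B2-N9 change together or one after the other?

A: B2-C6 reaches half of its change at 43% of that stretch. B2-N9 reaches half of its change at 50% of that stretch. The blind forecast that B2-C6 would change before B2-N9 along the path has these numbers leaning in its favour: they put B2-C6 ahead, though not by enough on every measure for a firm call.

B: How far have the two bonds moved at the saddle point?

A: The blind forecast that the transition state would be late does not hold: at the transition state the two forming and breaking bonds stand, on average, at 58% of their change in bond order; under 40% counts as early and over 60% as late, so it is central; the per cent of the stretch measures something else, the place on the way.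

B: And the shape of the whole passage?

A: The blind forecast that the path would run in one stage holds: along the path the bonds change in one stage.

B: How high is the top?

A: With the larger basis on the same geometry, the calculation arrives at a 24.1 kcal/mol barrier at ωB97M-V/def2-TZVP//B3LYP-D3(BJ)/def2-SVP in the gas phase, in electronic energy, above the minimum at the reactant end of the path. The path itself has a 24.2 kcal/mol barrier at B3LYP-D3(BJ)/def2-SVP in the gas phase, in electronic energy, above the minimum at the reactant end of the path. The blind forecast of 30.0 kcal/mol for the barrier in electronic energy above the minimum at the reactant end of the path at B3LYP-D3(BJ)/def2-SVP in the gas phase came out 5.8 kcal/mol too high.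

B: Past the top, what do B2-N9 and B2-C6 look like?

A: 98% into the stretch of the path in which the bonds change, the electronic energy at B3LYP-D3(BJ)/def2-SVP in the gas phase stands at 11.2 kcal/mol above the minimum at the reactant end of the path; B2-N9 is 1.47 Å long (bond order 1.01), B2-C6 is 3.07 Å long (0.04). The path goes on beyond the point at 98% of that stretch: the energy there is still 19.6 kcal/mol above the minimum at the product end of the path. The whole step comes to a -8.4 kcal/mol reaction energy at B3LYP-D3(BJ)/def2-SVP in the gas phase, in electronic energy, between the minima at the two ends of the path.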